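`C=CC[N:9]=[N+:3]=[N-:7].COC(=O)C[C:5]#[CH:8]`

Notes to self on the azide step. Two bonds have to be made, N9-C8 and N7-C5, and the drawing shows none broken: `C=CC[N:9]=[N+:3]=[N-:7].COC(=O)C[C:5]#[CH:8]>>C=CC[n:9]1[n:3][n:7][c:5](CC(=O)OC)[cH:8]1`. The step drawn here, read from left to right, is a 1,3-dipolar cycloaddition of an azide to an alkyne.

Start with the azide `C=CC[N:9]=[N+:3]=[N-:7]`. It is a chain of three nitrogens, N9, N3 and N7, with the formal plus charge on N3 and the formal minus charge on N7. N9 is the one that carries the carbon chain, three carbons long with a terminal double bond. Now the alkyne `[CH:8]#[C:5]CC(=O)OC`. Its triple bond runs between C5 and C8. C8 carries a hydrogen, and C5 carries a methylene group that leads on to the methyl ester group.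

Each end of the three-nitrogen chain meets one alkyne carbon, N9 on C8 and N7 on C5, so a ring closes. The product `C=CC[n:9]1[cH:8][c:5](CC(=O)OC)[n:7][n:3]1` has a five-membered ring of three nitrogens and two carbons. Going round it: N9, N3, N7, C5, C8, and back to N9. N9 keeps its carbon chain, C5 keeps the methylene and the ester group, and C8 keeps its hydrogen. The terminal double bond and the ester group are drawn alike on both sides.

Conventions for all that comes next: barriers are counted from the complex of the two partners; unless something else is named they are given in electronic energy, in the gas phase, at B3LYP-D3(BJ)/def2-SVP. Also, by bond order is meant the Wiberg bond order in the IAO basis, by charge the IAO charge.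

Where does the transition state lie on the way to the ring? The transition state comes at 30% of the stretch of the path in which the bonds change. At that spot the atoms to watch are N9 and C8, N7 and C5: 30% of the way along the stretch of the path in which the bonds change the electronic energy at B3LYP-D3(BJ)/def2-SVP in the gas phase lies 18.3 kcal/mol above the complex of the two partners; N9-C8 measures 2.18 Å (bond order 0.28), N7-C5 measures 2.21 Å (0.28). The calculation gives a barrier of 18.3 kcal/mol in electronic energy above the complex of the two partners at B3LYP-D3(BJ)/def2-SVP in the gas phase, alongside a barrier of 22.5 kcal/mol in electronic energy above the complex of the two partners at ωB97M-V/def2-TZVP//B3LYP-D3(BJ)/def2-SVP in the gas phase.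

How far have the two new bonds come there in bond order? The two forming bonds have made 21% of their change in bond order at the transition state, on average: by that measure (under 40% early, over 60% late) it is early; where it lies on the way, in per cent of the stretch, is another measure. Which of N9-C8 and N7-C5 has come further at the transition state? N9-C8 and N7-C5 are about equally far along at the transition state.

Over the whole stretch, do N9-C8 and N7-C5 change together or one after the other? Along the path N9-C8 and N7-C5 change together. Along the path the bonds change in one stage. And where does each of them reach the middle of its change? N9-C8 reaches half of its change at 55% of the stretch of the path in which the bonds change, and N7-C5 reaches half of its change at 56% of that stretch.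

Then N9-C8 and N7-C5 once more: 76% of the way along the stretch of the path in which the bonds change the electronic energy at B3LYP-D3(BJ)/def2-SVP in the gas phase lies 20.4 kcal/mol below the complex of the two partners; N9-C8 measures 1.69 Å (bond order 0.92), N7-C5 measures 1.66 Å (0.96).

From the point at 76% of that stretch the energy has 51.5 kcal/mol yet to fall to the minimum at the product end of the path. In the calculation the step as drawn has a reaction energy of -71.9 kcal/mol in electronic energy between the minima at the two ends of the path at B3LYP-D3(BJ)/def2-SVP in the gas phase.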